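The ring of six reacting atoms in which the bonds change stands at the saddle point of the step `[H]/N=[CH:5]\[CH3:4].C[C:6](C)=[CH:3]N>>N=[C:5]=[CH2:4].C[CH:6](C)[CH2:3]N`. The class of this step gathers steps that start from two molecules, drawn from a public data set and recomputed at one level, in each of which, as here, two carbon-hydrogen bonds form, two carbon-hydrogen bonds break, a carbon-carbon single bond becomes a double bond and a carbon-carbon double bond becomes a single bond. The sorting looks at the changing bonds and at which of them share an atom, at nothing beyond in the molecules; the members hold up to 10 non-hydrogen atoms. One molecule, `[H]/N=[CH:5]\[CH3:4]`, is an imine: C5 carries H5 and the doubly bonded nitrogen, which bears one hydrogen, and its neighbour C4 is a methyl carbon that carries H4. The other molecule, `C[C:6](C)=[CH:3]N`, is an enamine: C3 carries an amino group and one hydrogen and is doubly bonded to C6, which bears two methyl groups. The four reacting carbons lie two in each molecule: C4 and C5 in the imine, C3 and C6 in the enamine. H5 and H4 both start on the imine, on neighbouring carbons, and the carbons that receive them, C6 and C3, are neighbours too. C5-H5 breaks and C6-H5 forms. C4-H4 breaks and C3-H4 forms. C4-C5 rises to a double bond, and C6-C3 drops to a single bond. In the ketenimine `[CH2:4]=[C:5]=N`, the new double bond at C5 stands beside the carbon-nitrogen double bond, and C4 is a methylene end. In the primary amine `C[CH:6](C)[CH2:3]N`, C3 is a methylene carbon bearing the amino group, and C6 bears the former H5 and the two methyl groups. Measured from the separated molecules, the two barriers share one level, B3LYP-D3(BJ)/def2-SVP in the gas phase, which also gave geometries and harmonic frequencies; in this class two molecules meet at the saddle point. At absolute zero the vibrations still hold energy, the zero-point energy; its change up to the saddle point corrects the electronic barrier. This step has an electronic barrier of 60.6 kcal/mol; with zero-point energy it stands at 56.6 kcal/mol: a correction of -4.0 kcal/mol. 74 steps counted for the class: a median correction of -3.3 kcal/mol, four in five between -4.0 kcal/mol and -2.7 kcal/mol; this step's correction lies at the lower end of that range. A margin of 0.7 kcal/mol around the electronic barrier less 3.3 kcal/mol took in at least four in five of these steps: keep it for a further step. Tried on this step: 60.6 kcal/mol with 3.3 kcal/mol taken off comes to 57.3 kcal/mol; the calculation gives 56.6 kcal/mol: 0.7 kcal/mol off, inside the margin. This step's electronic barrier is better taken from ωB97M-V/def2-TZVP, which on the same geometries gives 68.9 kcal/mol.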